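Student: How high is the barrier when `C/C(C#N)=C(\C)OO` falls apart into `CC#CC` and `N#COO`, and what does the transition state look like?

Tutor: Let us begin where a forecaster began who saw only the drawn structures. To the forecaster this was a fragmentation of one molecule through a ring of four reacting atoms. The forecaster pictured the cyano group moving as a whole from carbon onto the peroxide oxygen. The forecaster thought the cyano carbon could bond to both of its partners at once during the shift. The forecaster judged the orbital overlap in so small a ring to be poor, so it expected the barrier to be high. The forecaster reasoned that the bonds given up were worth more than the bonds won, so the transition state should lie late. On the same line of thought the breaking carbon-oxygen bond was expected to be long at the saddle point, and the new oxygen-carbon bond was expected to be somewhat shorter than that one.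

Now read the structures yourself before any number comes in. The labelled reactant is `C/[C:7]([C:8]#N)=[C:2](\C)[O:6]O`. C7 carries a methyl group and the cyano carbon C8. C2 carries the other methyl group and the hydroperoxy oxygen O6. C2 and C7 are joined by the double bond. On the way to the products O6-C8 forms, C7-C8 breaks and C2-O6 breaks. What remains of the carbon skeleton is the alkyne `C[C:7]#[C:2]C`, and the cyano group leaves on oxygen as `N#[C:8][O:6]O`. The atoms C2, C7, C8 and O6 make up the ring of four.

Geometry comes next, bond by bond. The oxygen starts out on C2, and the optimised reactant has a C2-O6 distance of 1.37 Å at the reactant end of the path. At the saddle point the calculation finds a C2-O6 distance of 2.06 Å at the transition state. On this bond, the forecast of 2.05 Å for C2-O6 was 0.01 Å too short, which counts as a hit.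

Turn then to the contact between the oxygen and the cyano carbon. The saddle point shows an O6-C8 distance of 1.49 Å, and the finished bond is an O6-C8 distance of 1.29 Å at the product end of the path. The blind forecast of 1.90 Å for O6-C8 at the transition state was 0.41 Å too long.

The third bond ties the cyano group to the skeleton. It begins with a C7-C8 distance of 1.43 Å at the reactant end of the path and stands in the optimised saddle point as a C7-C8 distance of 1.56 Å at the transition state. The structure is a true saddle point with a single imaginary frequency of 361i cm-1.

How far has each bond come by then? A word on the measures: charges are IAO charges and bond orders are Wiberg bond orders in the IAO basis, at B3LYP-D3(BJ)/def2-SVP. By these measures C2-O6 has made 70% of its change in bond order at the transition state, and O6-C8 has made 64% of its change in bond order. For the bond to the skeleton, C7-C8 has made 27% of its change in bond order. As for the sequence, along the path C2-O6 changes before C7-C8, and along the path O6-C8 changes before C7-C8. Over all of them, the three forming and breaking bonds have made 53% of their change in bond order on average at the transition state. That brings us to where the saddle point lies on the way: the blind forecast that the transition state would be late does not hold: this is a central transition state.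

Your question about the height is left. For the energies, the level is ωB97M-V/def2-TZVP//B3LYP-D3(BJ)/def2-SVP in the gas phase and the energies are given in electronic energy, unless something else is named; a barrier is counted from the minimum at the reactant end of the path. The two ends of the path are separated by a reaction energy in electronic energy between the minima at the two ends of the path at ωB97M-V/def2-TZVP//B3LYP-D3(BJ)/def2-SVP in the gas phase that comes to 50.8 kcal/mol. The climb itself comes out as an 89.3 kcal/mol barrier in electronic energy above the minimum at the reactant end of the path at ωB97M-V/def2-TZVP//B3LYP-D3(BJ)/def2-SVP in the gas phase. Against that value, the blind forecast of 62.0 kcal/mol for the barrier in electronic energy above the minimum at the reactant end of the path at ωB97M-V/def2-TZVP//B3LYP-D3(BJ)/def2-SVP in the gas phase was 27.3 kcal/mol too low.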